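What sits around the reacting atoms? The ring `O=c1[cH:6][cH:8][cH:9][c:2](-c2ccccc2)o1` carries a phenyl group on C2, and C2 is also bonded to the ring oxygen. At the other end, C6 bears a hydrogen and is bonded to the carbonyl carbon; C9 and C8 lie between them. Its partner in the hydrogen member is `C#C`, and in the methyl member it is `C#CC`.

Which bonds change? The reaction as drawn is `O=c1o[c:2](-c2ccccc2)[cH:9][cH:8][cH:6]1.[CH:3]#[CH:1]>>O=C1O[C@@:2]2(c3ccccc3)[CH:9]=[CH:8][C@@H:6]1[CH:3]=[CH:1]2`. Two bonds form, C6-C3 and C2-C1. C8-C9 rises to a double bond, while C2-C9 and C6-C8 drop to single bonds. C3-C1, a triple bond in the alkyne, is a double bond in the product.

Where does the one change sit? The methyl group stands on C1, an atom that gains a bond. That bond goes to C2, the carbon with the phenyl group. C3 keeps its hydrogen in both members.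

What might the methyl group do to the barrier? The forecaster reasoned that it would raise the highest occupied level of the alkyne and so help the reaction slightly. The forecaster argued that the same group would come into direct contact with the phenyl group and the ring oxygen at the forming C2-C1 bond. The forecaster judged that this contact would outweigh the electronic help. The forecaster concluded that the hydrogen member would have the lower barrier and guessed a size for the gap.

Energies are given in electronic energy at ωB97M-V/def2-TZVP//B3LYP-D3(BJ)/def2-SVP in the gas phase, unless something else is named, and a barrier is counted from the separated molecules. The blind forecast that the hydrogen member would have the lower barrier holds: the barrier in electronic energy above the separated molecules at ωB97M-V/def2-TZVP//B3LYP-D3(BJ)/def2-SVP in the gas phase for the methyl member, 24.5 kcal/mol, is higher than that for the hydrogen member, 22.8 kcal/mol. On the size of the gap, the blind forecast of 2.0 kcal/mol for the gap by which the hydrogen member would lie below the other, both barriers taken in electronic energy above the separated molecules at ωB97M-V/def2-TZVP//B3LYP-D3(BJ)/def2-SVP in the gas phase, came out 0.3 kcal/mol too large, which counts as a hit. Set down as one difference between the members, the barrier in electronic energy above the separated molecules at ωB97M-V/def2-TZVP//B3LYP-D3(BJ)/def2-SVP in the gas phase of the methyl member lies 1.7 kcal/mol above that of the hydrogen member.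

The transition states come next. Bond orders are Wiberg bond orders in the IAO basis and charges are IAO charges, at B3LYP-D3(BJ)/def2-SVP. How far has each forming bond come? C6-C3 and C2-C1 are about equally far along at the transition state of the hydrogen member. The two members are about the same in the share of its change in bond order that C6-C3 has made, the share of its change in bond order that C2-C1 has made, the charge on C6 and the charge on C2, all at the transition state. The transition state is early in both members.

What happens on the two alkyne carbons? On C1, the atom that carries the varied group, the charge on C1 at the transition state of the hydrogen member, -0.20 e, is more negative than that at the transition state of the methyl member, -0.02 e. Its neighbour C3 comes next: the charge on C3 at the transition state of the hydrogen member, -0.18 e, is more positive than that at the transition state of the methyl member, -0.21 e.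

Where does the step end? The reaction energy in electronic energy between the separate, relaxed molecules of the two sides at ωB97M-V/def2-TZVP//B3LYP-D3(BJ)/def2-SVP in the gas phase for the hydrogen member, -36.6 kcal/mol, is lower than that for the methyl member, -35.0 kcal/mol.

And with the method used for the geometries? The barrier in electronic energy above the separated molecules at B3LYP-D3(BJ)/def2-SVP in the gas phase for the hydrogen member, 19.8 kcal/mol, and that for the methyl member, 20.2 kcal/mol, are about the same.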